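Which bonds have to be made and broken in `[OH+]=C(/[CH:1]=[CH:6]/F)/[CH:8]=[CH:4]/F>>OC1=[CH:8][C@H:4](F)[C@@H:6](F)[CH+:1]1`? One bond forms, C6-C4, and none breaks as drawn. Now follow the two arms on the central carbon, the one that carries the oxygen. One arm holds C1 and C6, the other C8 and C4, and each arm ends in a carbon bearing a fluorine. Those two ends, C6 and C4, are the atoms that join. C6-C1 drops to a single bond, and C8-C4 drops to a single bond, as does the carbon-oxygen bond, while the bond from the central carbon to C8 rises to a double bond. What does that make? The product as drawn has a five-membered carbon ring with a hydroxy group on it. And the formal charge? You find it on oxygen on the left and on C1 on the right.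

The step drawn here, read from left to right, is a Nazarov cyclisation.

Now you have three questions to put to this step. How high is its barrier? From where do you count it? How far does the number move when the method changes?

Let us fix the terms: the level is ωB97M-V/def2-TZVP//B3LYP-D3(BJ)/def2-SVP in the gas phase and the energies are given in electronic energy, unless something else is named; a barrier is counted from the reactant at its lowest located minimum. For this ring closure, the calculation arrives at a 23.9 kcal/mol barrier in electronic energy above the reactant at its lowest located minimum at ωB97M-V/def2-TZVP//B3LYP-D3(BJ)/def2-SVP in the gas phase.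

What about the starting point? The reactant end of the path is a minimum of its own, and you can count from there too. That count comes to a 21.6 kcal/mol barrier in electronic energy above the minimum at the reactant end of the path at ωB97M-V/def2-TZVP//B3LYP-D3(BJ)/def2-SVP in the gas phase.

And the method? Hold the structures still and recompute the energies on them. Keeping the structures of the saddle point and of the minima on both sides as B3LYP-D3(BJ)/def2-SVP gave them, the barrier in electronic energy above the reactant at its lowest located minimum in the gas phase is 27.4 kcal/mol at B3LYP-D3(BJ)/def2-SVP, 26.9 kcal/mol at B3LYP/6-31G(d), 24.4 kcal/mol at M06-2X/6-311+G(d,p), 24.7 kcal/mol at ωB97X-D/def2-TZVP and 23.9 kcal/mol at ωB97M-V/def2-TZVP.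

Now take each shift against the method that produced the structures. Going from B3LYP-D3(BJ)/def2-SVP to B3LYP/6-31G(d)//B3LYP-D3(BJ)/def2-SVP, in electronic energy in the gas phase, moves the barrier, counted from the reactant at its lowest located minimum, by 0.5 kcal/mol, which counts as about the same. Next, going from B3LYP-D3(BJ)/def2-SVP to M06-2X/6-311+G(d,p)//B3LYP-D3(BJ)/def2-SVP, in electronic energy in the gas phase, lowers the barrier, counted from the reactant at its lowest located minimum, by 3.0 kcal/mol. Then, going from B3LYP-D3(BJ)/def2-SVP to ωB97X-D/def2-TZVP//B3LYP-D3(BJ)/def2-SVP, in electronic energy in the gas phase, lowers the barrier, counted from the reactant at its lowest located minimum, by 2.7 kcal/mol.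

Where does the step lead, then? The ring closure has a reaction energy in electronic energy between the minima at the two ends of the path at B3LYP-D3(BJ)/def2-SVP in the gas phase that comes to 20.0 kcal/mol. It also has a reaction energy in electronic energy between the minima at the two ends of the path at ωB97M-V/def2-TZVP//B3LYP-D3(BJ)/def2-SVP in the gas phase that comes to 16.3 kcal/mol.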